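The cyclopropyl member: `C/[CH:2]=[CH:1]/[CH2:9][O:5]/[CH:3]=[CH:4]/C1CC1>>C[C@H:2]([CH:1]=[CH2:9])[C@@H:4](C1CC1)[CH:3]=[O:5]`.
The ethoxy member: `CCO/[CH:4]=[CH:3]/[O:5][CH2:9]/[CH:1]=[CH:2]/C>>CCO[C@@H:4]([C@@H:2](C)[CH:1]=[CH2:9])[CH:3]=[O:5]`.
The two reactions shown share their class: either one, taken from left to right as drawn, is a Claisen-type [3,3]-sigmatropic rearrangement of an allyl vinyl or allyl aryl ether, sulfide or amine.

Same in both members: the six labelled atoms C2, C1, C9, O5, C3 and C4, and what happens to their bonds. On the left-hand side each member is an open-chain ether. O5 joins C9, a methylene carbon bonded to C1, and C1 is double-bonded to C2, which carries a methyl group. On its other side O5 joins C3, which is double-bonded to C4. On the right-hand side each member is an open-chain aldehyde: C3 is the aldehyde carbon, O5 its oxygen, and C9 is the terminal methylene of a vinyl group on C2. New on the right-hand side: the C4-C2 single bond. Gone: the O5-C9 bond. C3-O5 rises to a double bond, and so does C9-C1; C4-C3 drops to a single bond, and so does C1-C2. The one group changed is the group on C4: a cyclopropyl ring bonded through one ring carbon in the cyclopropyl member, an ethoxy group bonded through its oxygen in the ethoxy member. On the left-hand side that group sits directly on C4, an alkene carbon whose bonds change. On the right-hand side it sits on C4 again, now the carbon holding the C4-C2 bond, next to the aldehyde carbon C3.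

Reactants and products keep the structures optimised at B3LYP-D3(BJ)/def2-SVP, at whichever level their energy is computed; a reaction energy is, for both members, the difference between the reactant and the product, each at its lowest located minimum, left-hand side subtracted from right-hand side; two reaction energies within 1.0 kcal/mol of each other are too close to call; otherwise the more negative one is named as the lower; neither the kind of energy nor the medium changes: each number is an electronic reaction energy in the gas phase.

At B3LYP-D3(BJ)/def2-SVP, -13.4 kcal/mol is computed as the reaction energy of the cyclopropyl member, -15.0 kcal/mol as that of the ethoxy member; the two differ by 1.6 kcal/mol, with the ethoxy member the lower.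

For the reaction energy at ωB97M-V/def2-TZVP the calculation returns -15.7 kcal/mol for the cyclopropyl member and -17.1 kcal/mol for the ethoxy member: the ethoxy member is lower in reaction energy by 1.4 kcal/mol.

The difference, the ethoxy member's reaction energy less the cyclopropyl member's, is itself a reaction energy: that of a formal exchange, the ethoxy member's reaction run forwards and the cyclopropyl member's run backwards.

The cyclopropyl member's reaction energy shifts by -2.3 kcal/mol between B3LYP-D3(BJ)/def2-SVP and ωB97M-V/def2-TZVP; the ethoxy member's shifts by -2.1 kcal/mol; the difference reads -1.6 kcal/mol at B3LYP-D3(BJ)/def2-SVP and -1.4 kcal/mol at ωB97M-V/def2-TZVP and so changes by 0.2 kcal/mol.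

For 1,459 pairs from 1,490 reactions of the class, the median sizes are 1.1 kcal/mol for the shift of a reaction energy and 0.7 kcal/mol for the change of a difference; in eight pairs out of ten the change stays at 1.5 kcal/mol or less; of 1,071 pairs with a lower member at B3LYP-D3(BJ)/def2-SVP, that member is still the lower at ωB97M-V/def2-TZVP in 929, the other one in 1, and the call is too close in 141; this pair was itself counted.

On a further pair from this class, carry the difference at B3LYP-D3(BJ)/def2-SVP over unchanged; eight times out of ten the difference at ωB97M-V/def2-TZVP lies within 1.5 kcal/mol of that; of the 1,071 ranked pairs the ranking survives in 929; for a single reaction energy the median shift is 1.1 kcal/mol, above the difference's 0.7 kcal/mol yet under two times that; whether either level is right in itself, these counts do not say.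

This pair's own difference changes by 0.2 kcal/mol between the two settings, within the rule's 1.5 kcal/mol; the ethoxy member stays the lower member, at B3LYP-D3(BJ)/def2-SVP and at ωB97M-V/def2-TZVP.

How often such an estimate holds was counted on some computed cases of the class; for further cases it may hold less often.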